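I start from the drawing: `COc1ccccc1[N@H+:2](C)[BH3-:6].O=[C:9]=[O:8]>>COc1ccccc1[N:2](C)[BH2:6].O=[CH:9][OH:8]`. N2 carries H2, a methyl group and the group that varies, and it is bonded to B6. B6 carries H6 and two further hydrogens. The formal charges are plus on N2 and minus on B6. The partner is carbon dioxide, with C9 and O8 as its named atoms. I commit to the bond changes now: H2-O8 and H6-C9 form, H2-N2 and B6-H6 break. All five members share these four changes.

Only the group on N2 differs, and it sits directly on a reacting atom. I sort the five by what touches N2. In the 2-methoxyphenyl member, `[BH3-:6][N@@H+:2](C)c1ccccc1OC`, a ring carbon sits on N2 and the methoxy group stands on the neighbouring ring carbon. In the 4-methoxyphenyl member, `[BH3-:6][N@H+:2](C)c1ccc(OC)cc1`, a ring carbon sits on N2 too, and the methoxy group stands opposite it in the ring. The benzyl member, `[BH3-:6][N@@H+:2](C)Cc1ccccc1`, and the (trimethylsilyl)methyl member, `[BH3-:6][N@@H+:2](C)C[Si](C)(C)C`, both put a methylene on N2: it leads to a phenyl ring in one and to a silicon with three methyl groups in the other. The isopropyl member, `[BH3-:6][N@@H+:2](C)C(C)C`, stands alone: the carbon on N2 bears two methyl groups.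

So I have three groups as drawn. How high is each barrier, and which other quantity changes along with it?

What follows is electronic energy at ωB97M-V/def2-TZVP on geometries from B3LYP-D3(BJ)/def2-SVP in the gas phase, with each barrier counted from the separated molecules, wherever nothing else is named. I begin with two members: the lowest barriers in electronic energy above the separated molecules at ωB97M-V/def2-TZVP//B3LYP-D3(BJ)/def2-SVP in the gas phase in the series are about the same: 22.7 kcal/mol for the 4-methoxyphenyl member and 22.8 kcal/mol for the isopropyl member. I turn to two others: the barrier in electronic energy above the separated molecules at ωB97M-V/def2-TZVP//B3LYP-D3(BJ)/def2-SVP in the gas phase for the 2-methoxyphenyl member, 24.3 kcal/mol, and that for the benzyl member, 23.9 kcal/mol, are about the same. One member remains, and the calculation gives a barrier for the (trimethylsilyl)methyl member of 25.1 kcal/mol in electronic energy above the separated molecules at ωB97M-V/def2-TZVP//B3LYP-D3(BJ)/def2-SVP in the gas phase. Across all five I get a range of 2.4 kcal/mol between the lowest and the highest value of the barrier in electronic energy above the separated molecules at ωB97M-V/def2-TZVP//B3LYP-D3(BJ)/def2-SVP in the gas phase in the series.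

Now the saddle point. How far has each bond moved there? Bond orders are Wiberg bond orders in the IAO basis, at B3LYP-D3(BJ)/def2-SVP. I take the member with the methoxy group beside the ring carbon on N2. The transition state of the 2-methoxyphenyl member is central. The optimised structure has H2-O8 at 1.24 Å and H6-C9 at 1.25 Å and H2-N2 at 1.26 Å and B6-H6 at 1.50 Å at the transition state of the 2-methoxyphenyl member. Within it, at the transition state of the 2-methoxyphenyl member, B6-H6 and H6-C9 are about equally far along, and B6-H6 is further along than H2-N2 at the transition state of the 2-methoxyphenyl member.

I move the methoxy group across the ring. The transition state of the 4-methoxyphenyl member is central. This structure has H2-O8 at 1.25 Å and H6-C9 at 1.24 Å and H2-N2 at 1.24 Å and B6-H6 at 1.54 Å at the transition state of the 4-methoxyphenyl member.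

Then I look at the silicon group. The transition state of the (trimethylsilyl)methyl member is late. There, B6-H6 has covered 72% of the way to its product bond order at the transition state of the (trimethylsilyl)methyl member.

One quantity remains: how the two sides of the reaction lie relative to each other. In rising order of the reaction energy in electronic energy between the separate, relaxed molecules of the two sides at ωB97M-V/def2-TZVP//B3LYP-D3(BJ)/def2-SVP in the gas phase: the 4-methoxyphenyl member, -0.6 kcal/mol; the 2-methoxyphenyl member, 1.3 kcal/mol, and the benzyl member, 1.4 kcal/mol, and the isopropyl member, 1.4 kcal/mol, about the same; the (trimethylsilyl)methyl member, 3.4 kcal/mol.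

Does the reaction energy go along with the barrier here?

Among the five members, in every pair that differs in both, the lower barrier in electronic energy above the separated molecules at ωB97M-V/def2-TZVP//B3LYP-D3(BJ)/def2-SVP in the gas phase goes with the lower reaction energy between the separate, relaxed molecules of the two sides; in two further pairs the barrier differs though the reaction energy does not.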